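Study notes on one step, with the labels as drawn: `C[C@@:1](c1ccc(Br)cc1)([CH2:2][CH:9]=[CH2:7])[CH:8]=[CH2:5]>>C/[C:1](c1ccc(Br)cc1)=[CH:8]\[CH2:5][CH2:7][CH:9]=[CH2:2]`.

The forecaster judged that the groups on C1 would matter most. Reading the drawing, C1 is a quaternary carbon: it carries a methyl group, a para-bromophenyl ring, C2 and C8. C2 is a methylene bonded to C9, and C9 is double-bonded to C7, a terminal methylene. C8 is double-bonded to C5, also a terminal methylene. As drawn, from left to right, this step is a Cope rearrangement. Going left to right, C2-C1 breaks and C7-C5 forms. C9-C2 rises to a double bond, and C1-C8 rises to a double bond. C7-C9 drops to a single bond, and C8-C5 drops to a single bond. In the product, C1 is double-bonded to C8 and still holds the methyl group and the ring, while C9 and C2 make the new terminal alkene. The path in these notes runs through a boat: at the saddle point, the ring of six reacting atoms lies roughly as in the boat form of cyclohexane, not as in its chair form.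

The forecaster reasoned that breaking C2-C1 would ease the fully substituted C1. It argued that the aryl ring could delocalize developing radical character, so that end of the transition state should be dissociative. The forecaster expected C2-C1 to be considerably longer than C7-C5. It reasoned that C7-C5 would join two unsubstituted terminal carbons with no comparable stabilization. It reasoned that repulsion between the eclipsed allyl halves of the boat would push both partial bonds outward. For the barrier, the forecaster expected aryl stabilization and relief at C1 to help. It reasoned that the eclipsing in the boat would cost a penalty against the chair. The forecaster concluded that the transition state would be central, since one bond would be largely broken while the other would be only partly formed.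

Now the calculation, energies first. Energies are given in electronic energy with zero-point energy at PBE0-D3(BJ)/def2-TZVP//B3LYP-D3(BJ)/def2-SVP in the gas phase and a barrier is counted from the reactant at its lowest located minimum, unless something else is named. The step as a whole has a reaction energy of -5.7 kcal/mol at PBE0-D3(BJ)/def2-TZVP//B3LYP-D3(BJ)/def2-SVP in the gas phase, in electronic energy with zero-point energy, between the reactant and the product, each at its lowest located minimum. The climb itself comes to a 36.4 kcal/mol barrier at PBE0-D3(BJ)/def2-TZVP//B3LYP-D3(BJ)/def2-SVP in the gas phase, in electronic energy with zero-point energy, above the reactant at its lowest located minimum. The blind forecast of 35.0 kcal/mol for the barrier in electronic energy with zero-point energy above the reactant at its lowest located minimum at PBE0-D3(BJ)/def2-TZVP//B3LYP-D3(BJ)/def2-SVP in the gas phase turned out 1.4 kcal/mol too low, which counts as a hit.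

On to the geometry, and to the bond that breaks. The computed path opens with C2-C1 at 1.56 Å at the reactant end of the path. Next comes C2-C1 at 2.32 Å at the transition state. The forecast of 2.30 Å for C2-C1 turned out 0.02 Å too short, which counts as a hit.

Its counterpart is the bond that forms, and the calculation has C7-C5 at 1.55 Å at the product end of the path. The optimised geometry has C7-C5 at 2.37 Å at the transition state. The forecast of 2.12 Å for C7-C5 turned out 0.25 Å too short. Setting the two partial bonds side by side, C2-C1 at the transition state, 2.32 Å, is shorter than C7-C5, 2.37 Å.

Now a definition: by bond order is meant the Wiberg bond order in the IAO basis, by charge the IAO charge, at B3LYP-D3(BJ)/def2-SVP. For the two bonds that form and break, the optimised structure shows C7-C5 with a bond order of 0.31 at the transition state and C2-C1 with a bond order of 0.34. Along the arm through C9 there is C9-C2 with a bond order of 1.47 and C7-C9 with a bond order of 1.51. Along the arm through C8 stand C1-C8 with a bond order of 1.36 and C8-C5 with a bond order of 1.55.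

Charges on the carbons of the forming bond come as pairs. The calculation places -0.29 e on C7 at the reactant end of the path beside -0.27 e on C7 at the transition state. Its partner carbon has -0.30 e on C5 at the reactant end of the path beside -0.27 e on C5 at the transition state.

Then the progress of the two main bonds. C7-C5 has covered 31% of the way to its product bond order, and C2-C1 has covered 65% of the way to its product bond order. At the transition state, C7-C5 is less advanced than C2-C1. The path has a single stage, and along the path C7-C5 lags behind C2-C1. The two forming and breaking bonds have made 48% of their change in bond order on average at the transition state. On where the transition state sits, the blind forecast that the transition state would be central holds: the transition state is central. For steps of this kind the more reliable ωB97M-V/def2-TZVP puts the barrier about 6 kcal/mol higher than PBE0-D3(BJ)/def2-TZVP does.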